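The reactant `O=[CH:6][C:7]1([CH:2]=[O:8])CC1` is a cyclopropane whose ring carbon C7 carries two formyl groups. One of them has C6 as its carbonyl carbon; the other is made of C2 and O8. C7 is thus bonded to four carbon atoms: C6, C2 and the two methylene groups of the small ring. The product `O=[CH:6][O:8][CH:2]=[C:7]1CC1` keeps the three-membered ring, and the formyl group of C6 now sits on O8, as a formate ester of an enol.

Which bonds have to change for that? O8-C6 forms and C7-C6 breaks, so the formyl group moves from carbon to oxygen. In the drawn structures C2-C7 rises to a double bond, and O8-C2 drops to a single bond. The four reacting atoms C6, C7, C2 and O8 close a ring of four atoms in the transition state.

Three things are open. Where do the atoms stand at the start of the stretch in which the bonds change, and what is the energy there? Where on this stretch does the transition state lie? How high is the barrier?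

Two conventions are needed for the way along the path. For the energies, barriers are counted from the minimum at the reactant end of the path; unless something else is named they are given in electronic energy, in the gas phase, at B3LYP-D3(BJ)/def2-SVP. For the bonds, bond orders are Wiberg bond orders in the IAO basis and charges are IAO charges.

The place to look at is the gap between O8 and C6, and next to it the bond that still holds the formyl group on the ring carbon. 1% into the stretch of the path in which the bonds change, the electronic energy at B3LYP-D3(BJ)/def2-SVP in the gas phase stands at 15.5 kcal/mol above the minimum at the reactant end of the path; O8-C6 is 2.36 Å long (bond order 0.04), C7-C6 is 1.54 Å long (0.92).

Next comes the middle of the stretch, with the same two contacts of C6 in view: the one to the oxygen atom and the one to C7. 51% into that stretch the energy stands at 56.9 kcal/mol; O8-C6 is 1.73 Å long (bond order 0.50), C7-C6 is 1.98 Å long (0.48).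

How do the two bonds of the migrating carbon stand to each other along the way? The calculation gives one mark for each: O8-C6 reaches half of its change at 52% of the stretch of the path in which the bonds change, and C7-C6 reaches half of its change at 50% of that stretch. As for the shape of the path as a whole, along the path the bonds change in one stage.

Where is the top? According to the calculation, the transition state lies at 54% of the stretch of the path in which the bonds change, and judged by how far the bond changes have come, the transition state is central.

What remains is the height of the climb. For the path as followed, the calculation gives a barrier of 57.3 kcal/mol in electronic energy above the minimum at the reactant end of the path at B3LYP-D3(BJ)/def2-SVP in the gas phase. A single-point energy on the same geometries gives a barrier of 59.5 kcal/mol in electronic energy above the minimum at the reactant end of the path at ωB97M-V/def2-TZVP//B3LYP-D3(BJ)/def2-SVP in the gas phase.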